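`C=C[C:2]#[N+:5][O-:8].CN(C)/[CH:7]=[CH:6]/C#N`

At the saddle point the reacting atoms C2, N5, O8, C6 and C7 form a ring of five atoms. Three of them come from `C=C[C:2]#[N+:5][O-:8]`, where C2 also carries a vinyl group, N5 bears a formal positive charge and O8 a formal negative one. The other two, C7 and C6, are the ends of the double bond in `CN(C)/[CH:7]=[CH:6]/C#N`; C7 holds the dimethylamino group and C6 the cyano group.

Which bonds must change to reach `C=C[C:2]1=[N:5][O:8][C@@H:6](C#N)[C@@H:7]1N(C)C`? C2-C7 forms and O8-C6 forms. The triple bond C2-N5 is drawn as a double bond in the product. C7-C6 drops to a single bond.

Where do the geometries come from? The saddle point and the minima on both sides were optimised at B3LYP-D3(BJ)/def2-SVP in the gas phase. Every other level named below is a single point on those structures.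

What do the energies refer to? The convention comes before any of them: unless something else is named, an energy here is an electronic energy at B3LYP-D3(BJ)/def2-SVP in the gas phase, and a barrier is counted from the separated molecules.

How high is the barrier at each of the three levels? The answer from the calculations is this: with the saddle point and the minima on both sides kept as optimised at B3LYP-D3(BJ)/def2-SVP, the barrier in electronic energy above the separated molecules in the gas phase comes to 18.6 kcal/mol at B3LYP-D3(BJ)/def2-SVP, 26.6 kcal/mol at B3LYP/def2-SVP and 22.4 kcal/mol at ωB97X-D/def2-SVP.

What is released once the ring is closed? At the geometry's own level the step has a -25.8 kcal/mol reaction energy in electronic energy between the separate, relaxed molecules of the two sides at B3LYP-D3(BJ)/def2-SVP in the gas phase. Leaving out the dispersion term, the computed value is a -17.1 kcal/mol reaction energy in electronic energy between the separate, relaxed molecules of the two sides at B3LYP/def2-SVP//B3LYP-D3(BJ)/def2-SVP in the gas phase. The third level yields a -32.6 kcal/mol reaction energy in electronic energy between the separate, relaxed molecules of the two sides at ωB97X-D/def2-SVP//B3LYP-D3(BJ)/def2-SVP in the gas phase.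

What is the share of the dispersion term in the barrier? Here, at B3LYP-D3(BJ)/def2-SVP, in electronic energy, the D3(BJ) dispersion term lowers the barrier, counted from the separated molecules, by 8.0 kcal/mol.

And what does the change to the third level do to the barrier? Computed on the same structures, in electronic energy in the gas phase, the change from B3LYP-D3(BJ)/def2-SVP to ωB97X-D/def2-SVP//B3LYP-D3(BJ)/def2-SVP raises the barrier, counted from the separated molecules, by 3.7 kcal/mol.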